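In the diazo compound `C[CH:7]=[N+:1]=[N-:3]`, C7 carries a methyl group and one hydrogen and is bonded to N1, which is bonded in turn to the terminal N3. N1 bears the formal positive charge and N3 the formal negative one. The six-membered ring of `CS[C:8]1=[CH:4]C(=O)C=CC1=O` holds two carbonyl groups; C8 carries a methylthio group, C4 carries a hydrogen, and a ring double bond joins these two carbons. Each of them has a carbonyl carbon as its other ring neighbour. The step as drawn is `C[CH:7]=[N+:1]=[N-:3].CS[C:8]1=[CH:4]C(=O)C=CC1=O>>CS[C@:8]12C(=O)C=CC(=O)[C@H:4]1[C@H:7](C)[N:1]=[N:3]2`.

The step drawn here, read from left to right, is a 1,3-dipolar cycloaddition of a diazo compound to an alkene.

Comparing the two sides of the drawing, two bonds form, C7-C4 and N3-C8. C4-C8 drops to a single bond; C7-N1 drops to a single bond as well. The drawing pairs the ends in one way: C7, the carbon with the methyl group, is joined to C4, the carbon with the hydrogen, and N3 is joined to C8, the carbon with the methylthio group. In the drawn product, C7, C4, C8, N3 and N1 make up a five-membered ring that shares C4-C8 with the six-membered ring. N1 and N3 carry no formal charge there, and C4, C7 and C8 are drawn as stereocentres.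

What the drawing leaves open is the course of the path. Two conventions govern the discussion. Charges are IAO charges and bond orders are Wiberg bond orders in the IAO basis. What follows is electronic energy at B3LYP-D3(BJ)/def2-SVP in the gas phase, with each barrier counted from the complex of the two partners, wherever nothing else is named.

The distances to look at along the path are C7-C4 and N3-C8. The point at 26% of the stretch of the path in which the bonds change has an electronic energy at B3LYP-D3(BJ)/def2-SVP in the gas phase of 11.5 kcal/mol above the complex of the two partners, with 2.23 Å for C7-C4 (bond order 0.27), 2.52 Å for N3-C8 (0.15).

Where does the transition state lie? The transition state comes at 34% of the stretch of the path in which the bonds change. How high does this saddle point stand? The calculation gives a barrier that comes to 12.5 kcal/mol above the complex of the two partners, in electronic energy at B3LYP-D3(BJ)/def2-SVP in the gas phase. Beside it stands a barrier that comes to 12.7 kcal/mol above the complex of the two partners, in electronic energy at ωB97M-V/def2-TZVP//B3LYP-D3(BJ)/def2-SVP in the gas phase.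

How far have the two forming bonds come at that saddle point? The two forming bonds have made 33% of their change in bond order at the transition state, on average: by that measure (under 40% early, over 60% late) it is early; where it lies on the way, in per cent of the stretch, is another measure. Which of C7-C4 and N3-C8 has come further there? At the transition state, N3-C8 is less advanced than C7-C4.

Do the two bonds change together, or one after the other? Along the path C7-C4 changes before N3-C8. Bond by bond, C7-C4 is half changed at 38% of the stretch of the path in which the bonds change, and N3-C8 is half changed at 65% of that stretch. The path runs in one stage.

The same two distances, C7-C4 and N3-C8, are the ones to read at the next point. The point at 97% of the stretch of the path in which the bonds change has an electronic energy at B3LYP-D3(BJ)/def2-SVP in the gas phase of 12.7 kcal/mol below the complex of the two partners, with 1.57 Å for C7-C4 (bond order 0.93), 1.62 Å for N3-C8 (0.86).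

The path goes on beyond the point at 97% of that stretch: the energy there is still 3.9 kcal/mol above the minimum at the product end of the path. The calculation finds a reaction energy that comes to -16.6 kcal/mol between the minima at the two ends of the path, in electronic energy at B3LYP-D3(BJ)/def2-SVP in the gas phase. On the same geometries the more reliable ωB97M-V/def2-TZVP gives this step a reaction energy of -27.0 kcal/mol.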